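Bonds to make and break in `FC(F)C[CH:9]=[O+:7][BH3-:6]>>FC(F)C[CH2:9][O:7][BH2:6]`: H6-C9 forms and B6-H6 breaks, with one hydrogen going from boron to carbon. The reactant is the adduct of borane and an aldehyde. B6 carries three hydrogens, H6 among them, and is joined to the carbonyl oxygen O7. As drawn, O7 has a formal positive charge and B6 a formal negative one. C9 is the carbonyl carbon, double-bonded to O7, and it bears one hydrogen of its own and a methylene group. That methylene group carries a difluoromethyl group at its other end. In the same step, C9-O7 drops to a single bond. In the product, C9 bears two hydrogens, the former H6 being the new one; O7 has lost its formal charge and links C9 to B6; and B6, with no formal charge either, has two hydrogens left.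

The numbers of 44 reactions of our own computing, each, as drawn, a hydride shift from boron to carbon in the Lewis adduct of a borane and a carbonyl compound, stand together on a card (a summary in numbers, counted over reactions of one class) of this reaction's class; they all start from the adduct of an aldehyde whose formyl group stands on a CH2 group, and borane or dimethylborane, and have their barrier counted from that adduct, not from the free reactants. All energies here are electronic, at ωB97M-V/def2-TZVP//B3LYP-D3(BJ)/def2-SVP in the gas phase, and a barrier is measured from the minimum at the reactant end of the path. From 9.7 kcal/mol to 14.0 kcal/mol run the middle eight tenths of the card's barriers; the median of all is 12.6 kcal/mol. With each member left out in turn, the median of the others misses its barrier by 1.6 kcal/mol on the mean and comes within two kcal/mol for 73% of them. Left out in its turn, this reaction is given 12.6 kcal/mol. The calculation on this reaction itself puts the barrier at 12.5 kcal/mol. The range of eight in ten of the card's barriers has this one inside it. The estimate is 0.1 kcal/mol too high; this miss is smaller than the card's mean error, 1.6 kcal/mol. At the saddle point, H6-C9 measures 1.92 Å to 2.12 Å in eight of ten of the card's reactions, 2.03 Å by the card's estimate and 2.13 Å in the calculation; B6-H6 measures 1.24 Å to 1.26 Å in eight of ten of the card's reactions, 1.25 Å by the card's estimate and 1.24 Å in the calculation.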